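The reactant `[H]/[O+:9]=[C-:4]\[CH2:6][C:2](=O)NO` has at its reacting end a formally negative carbon, C4, doubly bonded to a formally positive oxygen, O9, which carries one hydrogen. C4 has one further neighbour, the methylene carbon C6, and C6 is attached to C2, a carbonyl carbon whose nitrogen substituent bears a hydroxyl group. The step leads to `O=[C:2](NO)[C:4]([OH:9])=[CH2:6]`. What changes in this step is this: a carbon-carbon bond forms, a carbon-carbon bond breaks, a carbon-carbon single bond becomes a double bond and a carbon-oxygen double bond becomes a single bond; the class of this step holds steps that start from one molecule, taken from a public data set and computed anew, that share one pattern of such changes with it. The class takes in which changing bonds share an atom and leaves out all else in a structure; in size the members go up to 10 non-hydrogen atoms. The reactant is a single open chain, and C2 changes its point of attachment along that chain: C2-C6 breaks and C2-C4 forms, which places the carbonyl carbon with its nitrogen substituent on the neighbouring carbon of the chain. C4-C6 rises to a double bond, and C4-O9 drops to a single bond. At the saddle point the reacting atoms C2, C4 and C6 form a three-membered ring, with O9 outside it. The product carries no formal charge: C4 now bears the hydroxyl group of O9 and the carbonyl carbon C2, and C6 is a terminal methylene. Counted from the minimum at the reactant end of the path: electronic energies, gas phase, geometries from B3LYP-D3(BJ)/def2-SVP throughout. This step's barrier is 25.7 kcal/mol at B3LYP-D3(BJ)/def2-SVP and 27.5 kcal/mol at ωB97M-V/def2-TZVP: it moves by +1.8 kcal/mol. Its class, 62 steps computed alike, has a median of +2.4 kcal/mol for that change, with eight of ten from +0.4 kcal/mol to +3.7 kcal/mol: this step lies inside that span. For a next step computed alike expect the barrier at ωB97M-V/def2-TZVP within 2.0 kcal/mol of its barrier at B3LYP-D3(BJ)/def2-SVP plus the class's median: it held in eight of ten or more of these steps. With nothing added this step's barriers at B3LYP-D3(BJ)/def2-SVP and at ωB97M-V/def2-TZVP lie 1.8 kcal/mol apart; once the median is added the distance is 0.6 kcal/mol (the sum: 28.1 kcal/mol): within the allowance. This step is one of the 62 steps counted.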